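`C=CC[N+:2](=[CH2:1])[O-:4].CO[C:6]#[CH:5]`

Before trusting any picture of this reaction, it pays to name exactly what has to be known. Start with the ring: five atoms, C1, N2, O4, C6 and C5, form the ring in which the bonds change. Three of them come from `C=CC[N+:2](=[CH2:1])[O-:4]`, where C1 is a methylene carbon drawn with a double bond to N2, N2 carries a formal positive charge and an allyl group, and O4 carries a formal negative charge. The other two come from `CO[C:6]#[CH:5]`, where C5 is the end of the triple bond that bears a hydrogen and C6 is the end that bears the methoxy group. The product is `C=CC[N:2]1[CH2:1][CH:5]=[C:6](OC)[O:4]1`, a ring of five members with the allyl group still on nitrogen and the methoxy group still on C6.

What must happen can be read off these drawings. C1-C5 forms. O4-C6 forms. C1-N2 drops to a single bond. The triple bond C5-C6 is drawn as a double bond in the product. The allyl double bond stands outside the ring and is drawn the same on both sides.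

That much is bookkeeping, and it leaves the real questions open. Does the path pass through one stage or through several? Where on it does the transition state lie? How long are the two new bonds there, and how high is the barrier? How far have the atoms come when the path reaches its product end?

Two conventions have to be fixed, or the numbers mean nothing. On the bonds, by bond order is meant the Wiberg bond order in the IAO basis, by charge the IAO charge. On the energies, energies are given in electronic energy at B3LYP-D3(BJ)/def2-SVP in the gas phase, unless something else is named, and a barrier is counted from the complex of the two partners.

The number of stages is the opening question. In the calculation the path has a single stage. There is then one saddle point to locate, and judged by how far the bond changes have come, the transition state is early.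

What has to be looked at there is the pair of contacts that close the ring, C1 to C5 and O4 to C6, with their lengths and bond orders. At the top of the path, 34% into the stretch of the path in which the bonds change, the electronic energy at B3LYP-D3(BJ)/def2-SVP in the gas phase stands at 13.8 kcal/mol above the complex of the two partners; C1-C5 is 2.20 Å long (bond order 0.33), O4-C6 is 2.28 Å long (0.23).

A sceptic asks next whether this height depends on the method that produced it. The path itself has a 13.8 kcal/mol barrier in electronic energy above the complex of the two partners at B3LYP-D3(BJ)/def2-SVP in the gas phase. On the same geometry, a second method yields a 16.2 kcal/mol barrier in electronic energy above the complex of the two partners at ωB97M-V/def2-TZVP//B3LYP-D3(BJ)/def2-SVP in the gas phase.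

A further thing worth knowing is where along the path each new bond reaches its midpoint. For the carbon-carbon contact, C1-C5 is half changed at 45% of the stretch of the path in which the bonds change. For the oxygen-carbon contact, O4-C6 is half changed at 59% of that stretch.

The closing question concerns the product end. The same two distances are the thing to watch, now inside a closed ring, along with the energy of the system relative to its start. Computed close to the end, 98% into the stretch of the path in which the bonds change, the electronic energy at B3LYP-D3(BJ)/def2-SVP in the gas phase stands at 41.8 kcal/mol below the complex of the two partners; C1-C5 is 1.54 Å long (bond order 0.99), O4-C6 is 1.51 Å long (0.92).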